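`c1ccc([C:7]#[N+:8][S-:3])cc1.C1CC1[C:2]#[CH:4]>>c1ccc(-[c:7]2[n:8][s:3][cH:4][c:2]2C2CC2)cc1`

`c1ccc([C:7]#[N+:8][S-:3])cc1.c1coc([C:2]#[CH:4])n1>>c1ccc(-[c:7]2[n:8][s:3][cH:4][c:2]2-c2ncco2)cc1`

Taken from left to right as drawn, each of the two reactions is a 1,3-dipolar cycloaddition of a nitrile sulfide to an alkyne.

Same in the cyclopropyl member and the oxazol-2-yl member: the left-hand side holds the nitrile sulfide, with a phenyl ring on C7, a triple bond from C7 to N8, a positive formal charge on N8 and a negative one on S3, the end atom of the chain. Beside it stands a terminal alkyne, with its triple bond between C2 and C4 and a hydrogen on C4. So two molecules on the left-hand side, and one on the right-hand side: a five-membered ring of C7, N8, S3, C4 and C2, drawn with no formal charges. New on the right-hand side, for both members: C7-C2 and S3-C4, which close the ring. Gone: the triple bonds C7-N8 and C2-C4; each of those atom pairs stays joined by a ring bond.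

The one group that changes is the group on C2. In the cyclopropyl member it is a three-membered carbon ring; in the oxazol-2-yl member it is a five-membered ring holding oxygen and nitrogen, attached through the carbon between those two atoms. On the left-hand side the group stands directly on C2, an alkyne carbon and so an atom whose bonds change. On the right-hand side it stands on that same C2, now a ring atom bonded to both C7 and C4.

Only the level changes; the reaction energies stay electronic and in the gas phase; the same structures, those optimised at B3LYP-D3(BJ)/def2-SVP, are used at both levels; right-hand side less left-hand side, taken between the separate, relaxed molecules of the two sides: that is either member's reaction energy; which member has the lower, that is the more negative, reaction energy is said only for differences above 1.0 kcal/mol.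

The reaction energies at B3LYP-D3(BJ)/def2-SVP are -77.5 kcal/mol (the cyclopropyl member) and -80.6 kcal/mol (the oxazol-2-yl member); the difference comes to 3.1 kcal/mol, and the lower value belongs to the oxazol-2-yl member.

The cyclopropyl member has a reaction energy of -84.6 kcal/mol at ωB97M-V/def2-TZVP, the oxazol-2-yl member one of -88.5 kcal/mol; the difference comes to 3.9 kcal/mol, and the lower value belongs to the oxazol-2-yl member.

The difference, the oxazol-2-yl member's reaction energy less the cyclopropyl member's, is what a formal exchange would cost or give: the oxazol-2-yl member's reaction forwards together with the cyclopropyl member's backwards.

As the level changes, the cyclopropyl member's reaction energy shifts by -7.1 kcal/mol, the oxazol-2-yl member's by -7.9 kcal/mol; the difference reads -3.1 kcal/mol at B3LYP-D3(BJ)/def2-SVP and -3.9 kcal/mol at ωB97M-V/def2-TZVP and so changes by 0.8 kcal/mol.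

Within the class (434 counted pairs from 325 reactions), the median shift of a reaction energy is 6.5 kcal/mol in size, the median change of a difference 0.5 kcal/mol; eight in ten differences change by 1.1 kcal/mol or less; for the 229 pairs that can be ranked at B3LYP-D3(BJ)/def2-SVP, the ranking at ωB97M-V/def2-TZVP is the same in 199, reversed in 6 and too close to call in 24; this pair is one of the pairs counted for the class.

If a pair is a new one of this class, carry the difference at B3LYP-D3(BJ)/def2-SVP over unchanged; eight times out of ten the difference at ωB97M-V/def2-TZVP lies within 1.1 kcal/mol of that; the ranking is kept in 199 of 229 ranked pairs; single reaction energies are shifted at least twice as much, 6.5 kcal/mol against 0.5 kcal/mol in the median; the counts compare one setting with the other and give no verdict on either level.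

Held against that rule, this pair's difference changes by 0.8 kcal/mol, within the rule's 1.1 kcal/mol; the oxazol-2-yl member stays the lower member, at B3LYP-D3(BJ)/def2-SVP and at ωB97M-V/def2-TZVP.

How often such an estimate holds was counted on some computed cases of the class; for further cases it may hold less often.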